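Which bonds change in `c1ccc([C:7]#[N+:6][S-:9])cc1.CO[CH:5]=[CH2:4]>>CO[C@H:5]1[C:7](c2ccccc2)=[N:6][S:9][CH2:4]1`, and how high is the barrier of this step?

C7-C5 forms and S9-C4 forms. No bond has to break outright: the triple bond C7-N6 becomes a double bond, and C5-C4 drops to a single bond.

Start with benzonitrile sulfide. Its reacting part is a chain of three atoms, C7, N6 and S9. C7 carries the phenyl ring and is joined to N6 by a triple bond. N6 bears a formal positive charge, S9 bears a formal negative charge, and the nitrogen-sulfur bond between them is single.

The partner is methyl vinyl ether, in which C5 and C4 are joined by a double bond. C5 carries the methoxy group and one hydrogen, and C4 is a methylene end with two hydrogens.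

C7 and S9 are the two ends of the chain, and N6 stands between them. Each end takes one alkene carbon: C7 is joined to C5 and S9 to C4, so a ring closes. N6 gains no new partner and stays bonded to C7 and S9.

The product is a five-membered ring of three carbons, one nitrogen and one sulfur. Going round it from C5, we meet C7 with its phenyl ring, then N6, joined to C7 by a double bond, then S9, then the methylene carbon C4, which closes the ring to C5. The formal charges of the chain are gone, and N6 and S9 are neutral as drawn. C5 holds four different groups: hydrogen, the methoxy group, C7 and C4. It is therefore a stereocentre in the product. The methoxy group ends up on the ring carbon next to the carbon bearing the phenyl ring. The phenyl ring and the methoxy group stay as they are.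

No structure was relaxed in a solvent: each number there rests on single points at the gas-phase geometries and is set against the gas phase; energies are electronic, at B3LYP-D3(BJ)/def2-SVP, the barrier counted from the complex of the two partners; 0.5 kcal/mol or less counts as about the same. The calculation gives this ring closure a barrier of 16.8 kcal/mol in the gas phase. The conductor-like model raises the barrier by 1.3 kcal/mol in acetonitrile and raises it by 0.7 kcal/mol in toluene. SMD raises the barrier by 1.3 kcal/mol in acetonitrile and raises it by 0.9 kcal/mol in toluene. The conductor-like model and SMD lie within 0.5 kcal/mol of each other in the barrier, for each solvent. Charges are IAO charges. The labelled atoms are C7, N6 and S9 of the chain and C5 and C4 of the alkene, and at them C7-C5 forms, S9-C4 forms, C7-N6 becomes a double bond and C5-C4 drops to a single bond. The labelled atoms bear about as much charge, whatever its sign, at the transition state as at the reactant end of the path. Take 100 steps computed alike whose labelled atoms bear about as much charge, signs aside, at the transition state: acetonitrile in the conductor-like model lowers the barrier in 51 of them, leaves it about the same in 33 and raises it in 16; this step is among the 16 with the higher barrier; in SMD acetonitrile raises this step's barrier.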